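`Cl[C:9]#[N+:3][O-:7].CC(C)/[CH:5]=[CH:8]/[N+](=O)[O-]`

Two bonds have to be made here: C9-C8 forms and O7-C5 forms. As drawn, no bond is cut outright. The starting materials are the chloro-substituted nitrile oxide `Cl[C:9]#[N+:3][O-:7]` and the nitroalkene `CC(C)/[CH:5]=[CH:8]/[N+](=O)[O-]`. In the nitrile oxide, C9 carries the chlorine and is triply bonded to N3, which in turn holds the negatively charged O7. In the alkene, C5 carries the isopropyl group and C8 carries the nitro group, and the two substituents are trans across the double bond.

The product is `CC(C)[C@H:5]1[O:7][N:3]=[C:9](Cl)[C@@H:8]1[N+](=O)[O-]`. It holds a five-membered ring made of C5, O7, N3, C9 and C8. Within that ring C9-N3 drops to a double bond and C8-C5 drops to a single bond. The chlorine stays on C9, the nitro group stays on C8, and the isopropyl group stays on C5. Both C5 and C8 become stereocentres in the ring.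

That much is read from the drawings. Several things remain open. How long are the two new contacts when the energy is close to its top? Where along the bond changes does the transition state lie? Does the path run through in one go, or does it pause at an intermediate? How high is the climb? And where do the two new bonds stand when the ring is closed?

Two conventions come ahead of any value. For the bonding measures, the charges are IAO charges and the bond orders are of Wiberg's kind, in the IAO basis. For the energies, barriers are counted from the complex of the two partners; unless something else is named they are given in electronic energy, in the gas phase, at B3LYP-D3(BJ)/def2-SVP.

Start on the reactant side of the path and look at the two gaps, carbon to carbon and oxygen to carbon, that the ring has to close. In the calculation, 25% into the stretch of the path in which the bonds change, the electronic energy at B3LYP-D3(BJ)/def2-SVP in the gas phase stands at 10.7 kcal/mol above the complex of the two partners; C9-C8 is 2.37 Å long (bond order 0.17), O7-C5 is 2.37 Å long (0.16).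

The next thing to locate is the top of the hill. On the computed path, the transition state lies at 31% of the stretch of the path in which the bonds change. There the reacting atoms form a ring of five atoms. As a verdict on its position, judged by how far the bond changes have come, the transition state is early. A chemist planning this cycloaddition also asks about the two new bonds at that point, and here C9-C8 and O7-C5 are about equally far along at the transition state. As for the outline of the whole route, the path has a single stage.

Now the height. The geometry optimisation itself yields a barrier of 11.1 kcal/mol in electronic energy above the complex of the two partners at B3LYP-D3(BJ)/def2-SVP in the gas phase. A single-point energy on the same geometries returns a barrier of 14.0 kcal/mol in electronic energy above the complex of the two partners at ωB97M-V/def2-TZVP//B3LYP-D3(BJ)/def2-SVP in the gas phase.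

Past the top, what is left to check is the product end. The things to look at there are the same two contacts, now as ring bonds, and the energy of the closed ring against the starting complex. Near the end of the path, 99% into the stretch of the path in which the bonds change, the electronic energy at B3LYP-D3(BJ)/def2-SVP in the gas phase stands at 34.0 kcal/mol below the complex of the two partners; C9-C8 is 1.55 Å long (bond order 0.95), O7-C5 is 1.62 Å long (0.83).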